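What does this step do to ethyl formate, and how large a correction does its barrier take?

Start from the drawing, `C[CH2:6][O:3][CH:2]=O>>C[CH:6]=[O:3].O=[CH2:2]`: a methyl group sits on C6, which also bears H6 and a second hydrogen, and C2 bears a doubly bonded oxygen and a hydrogen of its own. In this step, as in every member of its class, a carbon-hydrogen bond forms, a carbon-hydrogen bond breaks, a carbon-oxygen bond breaks and a carbon-oxygen single bond becomes a double bond; the members are steps that start from one molecule, all from two public data sets and recomputed here. The class takes in which changing bonds share an atom and leaves out all else in a structure; in size the members go up to 9 non-hydrogen atoms.

Ethyl formate is an open-chain ester: O3 is the singly bonded oxygen between C6 of the ethyl group and C2 of the formyl group. C6 and C2 share O3 as their only link. H6 passes from C6 to C2: the C6-H6 bond breaks and the C2-H6 bond forms. The C2-O3 bond breaks, and the molecule parts into two fragments. The C6-O3 bond rises to a double bond. At the saddle point, C2, O3, C6 and H6 form a ring of four atoms. New in the products are the double bond C6-O3, which leaves O3 as the carbonyl oxygen of acetaldehyde, `C[CH:6]=[O:3]`, with C6 bearing the methyl group and one hydrogen, and the C2-H6 bond, which gives C2 two hydrogens in formaldehyde, `C=O`.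

The two barriers told here count from the minimum at the reactant end of the path; in this class one molecule passes through the saddle point; all at B3LYP-D3(BJ)/def2-SVP, geometries and harmonic frequencies too, as an ideal gas at 298.15 K and 1 atm. To reach a free energy of activation the electronic barrier is corrected for zero-point energy, for thermal enthalpy and, through minus the temperature times its change, for entropy. A correction of -4.3 kcal/mol leads from this step's barrier of 75.0 kcal/mol in electronic energy to 70.7 kcal/mol in free energy. Counted over 63 of the class's steps, the correction has a median of -4.1 kcal/mol; the middle four fifths reach from -5.7 kcal/mol to -2.8 kcal/mol; the step told here lies inside that range. With 4.1 kcal/mol taken off, the electronic barrier met the barrier in free energy within 1.6 kcal/mol in at least four of five counted steps; the same serves for a further step of the class. Tried on this step: 75.0 kcal/mol with 4.1 kcal/mol taken off comes to 70.9 kcal/mol; the calculation gives 70.7 kcal/mol: 0.2 kcal/mol off, inside the margin.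

How often such an estimate holds was counted on some computed cases of the class; for further cases it may hold less often.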